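Notes to self, structures first. In methanol, `[CH3:5][OH:7]`, C5 carries three hydrogens, one of them named H5, and its oxygen O7 carries H7. In the aldehyde `COc1ccccc1C[CH:9]=[O:8]`, C9 is double-bonded to O8 and carries one hydrogen and a methylene group. That methylene links C9 to a benzene ring, and the ring carbon next to the methylene-bearing one holds a methoxy group. O8 has no substituent beyond C9. On the right of the arrow stand `[CH2:5]=[O:7]` and `COc1ccccc1C[CH2:9][OH:8]`.

The step drawn here, read from left to right, is an uncatalysed transfer of two hydrogens from an alcohol to a carbonyl group.

Six bonds are involved, all among C5, O7, C9, O8, H5 and H7. On the methanol side, H5-C5 breaks and O7-H7 breaks, and C5-O7 rises to a double bond. On the aldehyde side, H5-C9 forms and H7-O8 forms, and C9-O8 drops to a single bond. So the hydrogen taken from carbon lands on carbon, and the hydrogen taken from oxygen lands on oxygen. The benzene ring, the methoxy group and the methylene link appear in none of these changes. New on the right: C5 keeps two hydrogens and has a double bond to O7, which bears no hydrogen, so methanol has become formaldehyde. C9 now bears a second hydrogen, the former H5, and O8 bears the former H7, so the aldehyde group has become a primary alcohol.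

Geometries from B3LYP-D3(BJ)/def2-SVP; on them electronic energies in the gas phase, barriers from the separated molecules. From M06-2X/def2-TZVP to ωB97M-V/def2-TZVP this step's barrier goes from 28.6 kcal/mol to 30.0 kcal/mol: by +1.4 kcal/mol. Eight of ten of the 92 steps of its class computed alike show a move between +0.9 kcal/mol and +1.6 kcal/mol, with a median of +1.3 kcal/mol: this step lies inside that span. For a next step of this class computed alike: add the class's median to the barrier at M06-2X/def2-TZVP and allow for 0.4 kcal/mol: in eight of ten or more of these steps the sum lay that near the barrier at ωB97M-V/def2-TZVP. For this step the sum is 29.9 kcal/mol and the barrier at ωB97M-V/def2-TZVP 30.0 kcal/mol: 0.1 kcal/mol apart, within the allowance; taken as it is, the barrier at M06-2X/def2-TZVP misses that at ωB97M-V/def2-TZVP by 1.4 kcal/mol; this step is one of the 92 steps counted.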